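I start from the drawing: `Cc1ccc([C:6]#[N+:5][CH-:9]/[CH:2]=[N:7]/C)cc1>>Cc1ccc(-[c:6]2[n:7](C)[cH:2][cH:9][n:5]2)cc1`. C6 carries an aryl ring, and that ring has a methyl group opposite its point of attachment. C6 is triply bonded to N5, which bears the formal plus charge. Along the chain comes C9, a carbon with one hydrogen and the formal minus charge. C9 is joined to C2, and C2 is double-bonded to N7. N7 carries a methyl group. So C6 and N7 are the two ends of the chain, and they are the atoms that have to meet.

The step drawn here, read from left to right, is a ring closure of a C-imidoyl nitrile ylide to an imidazole.

One bond forms: C6-N7. That closes a ring of five atoms: C6, N7, C2, C9 and N5. I check the rest of the right-hand side. C2-N7 drops to a single bond. C9-C2 rises to a double bond. C6-N5 drops from a triple to a double bond. Both formal charges are gone from the product.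

Now I set out what is open. How high is the barrier to forming C6-N7? What reaction energy goes with it? How far do these numbers differ from level to level?

The saddle point and the minima at both ends were optimised at B3LYP-D3(BJ)/def2-SVP. I begin there. Every other level I use is a single point on those structures.

Unless the sentence names something else, read every energy as electronic energy at B3LYP-D3(BJ)/def2-SVP in the gas phase and every barrier as measured from the minimum at the reactant end of the path. The climb to the saddle point comes out as a barrier that comes to 1.4 kcal/mol above the minimum at the reactant end of the path, in electronic energy at B3LYP-D3(BJ)/def2-SVP in the gas phase. Across the whole step, the calculation finds a reaction energy of -58.7 kcal/mol between the minima at the two ends of the path, in electronic energy at B3LYP-D3(BJ)/def2-SVP in the gas phase.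

Next I take M06-2X/6-311+G(d,p). What happens to the climb there? The single points give a barrier that comes to 1.7 kcal/mol above the minimum at the reactant end of the path, in electronic energy at M06-2X/6-311+G(d,p)//B3LYP-D3(BJ)/def2-SVP in the gas phase. The two ends of the step are separated by a reaction energy of -65.4 kcal/mol between the minima at the two ends of the path, in electronic energy at M06-2X/6-311+G(d,p)//B3LYP-D3(BJ)/def2-SVP in the gas phase. How large is the shift in the barrier? With B3LYP-D3(BJ)/def2-SVP as the reference, M06-2X/6-311+G(d,p)//B3LYP-D3(BJ)/def2-SVP moves the barrier, counted from the minimum at the reactant end of the path, by no more than 0.3 kcal/mol, in electronic energy in the gas phase: the two values count as about the same.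

I move on to ωB97M-V/def2-TZVP and ask the same questions. The saddle point stands at a barrier that comes to 0.9 kcal/mol above the minimum at the reactant end of the path, in electronic energy at ωB97M-V/def2-TZVP//B3LYP-D3(BJ)/def2-SVP in the gas phase. For the step from end to end I get a reaction energy of -67.4 kcal/mol between the minima at the two ends of the path, in electronic energy at ωB97M-V/def2-TZVP//B3LYP-D3(BJ)/def2-SVP in the gas phase. One question remains: what is the shift here? With B3LYP-D3(BJ)/def2-SVP as the reference, ωB97M-V/def2-TZVP//B3LYP-D3(BJ)/def2-SVP moves the barrier, counted from the minimum at the reactant end of the path, by no more than 0.5 kcal/mol, in electronic energy in the gas phase: the two values count as about the same.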